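I begin with what the forecaster could see. It had the drawn structures, the bonds that change, the level and the medium. It had no number from the calculation. I start from the same drawing. The step as drawn is `C/[N+:5]([CH2-:6])=[CH:1]/[C:9](C)=O.CNC(=O)[CH:8]=[CH2:2]>>CNC(=O)[C@H:8]1[C@@H:1]([C:9](C)=O)[N:5](C)[CH2:6][CH2:2]1`. As drawn, from left to right, this step is a 1,3-dipolar cycloaddition of an azomethine ylide to an alkene. Partner A is `[CH2-:6]/[N+:5](C)=[CH:1]\[C:9](C)=O`, which bears C1, N5, C6 and C9, and partner B is `[CH2:2]=[CH:8]C(=O)NC`, which bears C2 and C8.

I read the atoms one by one. C1 is double-bonded to N5. C9 is the carbonyl carbon of the acetyl group on C1. N5 carries a methyl group and bears the formal positive charge. C6 is a methylene end on N5 and bears the formal negative charge. In partner B, C8 carries the methylcarbamoyl group and C2 is the terminal methylene. C1-C8 forms. C6-C2 forms. C8-C2 drops to a single bond, and so does C1-N5. The drawn product holds a five-membered ring with one nitrogen in it.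

Now the forecaster's line of thought. The forecaster reasoned that C6 would carry the bulk of the negative charge. It reasoned that the acetyl group would draw charge away from C1. It thought the amide group would pull electron density from C2. C2 should then be the electrophilic end. The forecaster concluded that C6-C2 should be clearly the shorter forming bond at the transition state. It expected C1-C8 to stay long because two substituted carbons would meet there.

The forecaster reasoned that the acetyl group would stabilize partner A. It thought that disturbing that delocalization would carry a price. It judged that the amide group would activate the alkene only in moderate measure. From these points it guessed a free-energy barrier. The forecaster reasoned that forming two new bonds would make the step strongly exothermic. It expected an early saddle point with both new bonds still long.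

I turn to the calculation. The saddle point comes with a single imaginary frequency of 317i cm-1. The two forming bonds are what I ask about. I start at the methylene end. The optimised structure has C6-C2 measuring 2.20 Å at the transition state. The forecast of 2.15 Å for C6-C2 proved 0.05 Å too short, which counts as a hit. Now the bond between the two carbons that carry the carbonyl groups. In that structure I find C1-C8 measuring 2.67 Å. The forecast of 2.50 Å for C1-C8 proved 0.17 Å too short.

Next, the frontier orbitals. Partner A offers the HOMO of partner A at -5.2 eV at B3LYP-D3(BJ)/def2-SVP, and partner B offers the LUMO of partner B at -1.1 eV at B3LYP-D3(BJ)/def2-SVP. The gap from the HOMO of partner B to the LUMO of partner A at B3LYP-D3(BJ)/def2-SVP, 5.6 eV, is larger than the gap from the HOMO of partner A to the LUMO of partner B at B3LYP-D3(BJ)/def2-SVP, 4.1 eV.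

Before I count anything between the partners, I fix the terms. Bond orders are Wiberg bond orders in the IAO basis and charges are IAO charges, at B3LYP-D3(BJ)/def2-SVP. I look at what has passed from one partner to the other. Partner A has given up 0.12 e of charge at the transition state, and partner B has taken up 0.12 e of charge at the transition state.

Energies come now. Unless something else is named, barriers are counted from the complex of the two partners and given in free energy (harmonic, 1 atm), in the gas phase, at ωB97M-V/def2-TZVP//B3LYP-D3(BJ)/def2-SVP. The transition state computed for this step is the exo one. I want the price of bending each partner into its saddle-point shape. For the ylide partner the calculation gives an electronic distortion energy of partner A of 9.3 kcal/mol at B3LYP-D3(BJ)/def2-SVP in the gas phase. Partner B comes in with an electronic distortion energy of partner B of 8.1 kcal/mol at B3LYP-D3(BJ)/def2-SVP in the gas phase. Against these stands an electronic interaction energy of -24.1 kcal/mol between the two distorted partners at the transition state at B3LYP-D3(BJ)/def2-SVP in the gas phase.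

Then the two ends of the path. The step has a reaction energy of -38.1 kcal/mol in free energy (harmonic, 1 atm) between the minima at the two ends of the path at ωB97M-V/def2-TZVP//B3LYP-D3(BJ)/def2-SVP in the gas phase. I commit to that and go on to the climb. The step faces a barrier that comes to 10.9 kcal/mol in free energy (harmonic, 1 atm) above the complex of the two partners at ωB97M-V/def2-TZVP//B3LYP-D3(BJ)/def2-SVP in the gas phase. The blind forecast of 17.0 kcal/mol for the barrier in free energy (harmonic, 1 atm) above the complex of the two partners at ωB97M-V/def2-TZVP//B3LYP-D3(BJ)/def2-SVP in the gas phase proved 6.1 kcal/mol too high.

One question remains: how far have the bonds come at the top of that climb? The saddle point shows C6-C2 with a bond order of 0.37 at the transition state and C1-C8 with a bond order of 0.18. Among the other bonds I find C8-C2 with a bond order of 1.56, C1-C9 with a bond order of 1.18 and C6-N5 with a bond order of 1.34. C6-C2 has covered 35% of the way to its product bond order, and C1-C8 has covered 17% of the way to its product bond order. On average the two forming bonds stand at 26% of their change in bond order. The two forming bonds come with a synchronicity of 0.66 at the transition state. As to where the saddle point sits on the path, the blind forecast that the transition state would be early holds: the saddle point is early.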